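Notes to self on the ylide plus bromoalkyne ring closure. What the forecaster could see: the drawn structures, the list of bonds that change, and the level and medium that were asked for. What it could not see: any energy, any length, any bond order of the calculation.

The step as drawn is `C=C/[CH:8]=[N+:9](/C)[CH2-:3].C[C:2]#[C:5]Br>>C=C[C@@H:8]1[N:9](C)[CH2:3][C:5](Br)=[C:2]1C`. To fix the names, partner A is `C=C/[CH:8]=[N+:9](\[CH2-:3])C`, which bears C3, C8 and N9, and partner B is `C[C:2]#[C:5]Br`, which bears C2 and C5. In partner A the formally negative methylene carbon C3 and the carbon C8 sit on either side of the formally positive nitrogen N9. C8 also carries a vinyl group, and N9 a methyl group. In partner B the triple bond joins C2, which bears a methyl group, and C5, which bears the bromine. C8-C2 forms and C3-C5 forms. The reacting atoms C3, N9, C8, C2 and C5 make up a ring of five atoms, and the product `C=C[C@H]1C(C)=C(Br)CN1C` keeps a double bond inside that ring.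

Now the reasoning from the structures alone. The forecaster reasoned that a dipole of this type should be very reactive, so that the barrier should stay low even with a plain alkyne. It thought that the methyl group on C2 would slow the addition slightly, and that the bromine on C5 would help slightly, so that the two effects should roughly cancel. The forecaster argued that the vinyl group on C8 would spread the charge of the dipole and stabilise the starting material, so the barrier was expected to go up somewhat from that of a bare dipole. On the lengths, the forecaster judged C3 to be the better nucleophile, being unsubstituted and the terminus that should hold the charge. It reasoned that the bromine would make C5 the more electrophilic end of the alkyne. The forecaster thought that the vinyl group would dilute the charge at C8 and take up room there, and that the methyl group on C2 would not help either. The C3-C5 distance was therefore expected to be the shorter of the two at the saddle point, with C8-C2 clearly longer. Finally, the forecaster reasoned that a strongly exothermic reaction with a low barrier should have a transition state that looks like the reactants, so it guessed an early one.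

On to the geometry of the optimised saddle point, one bond at a time. The contact at the vinyl-bearing end is C8-C2 measuring 2.82 Å at the transition state. The forecast of 2.60 Å for C8-C2 is 0.22 Å shorter than the calculated value. At the methylene end the structure has C3-C5 measuring 2.41 Å. For this second distance, the forecast of 2.20 Å for C3-C5 is 0.21 Å shorter than the calculated value. For scale, the finished ring has C8-C2 measuring 1.52 Å at the product end of the path and C3-C5 measuring 1.50 Å.

How far have the bonds come by then? A convention to note before the answer: bond orders are Wiberg bond orders in the IAO basis and charges are IAO charges, at B3LYP-D3(BJ)/def2-SVP. In those terms C8-C2 stands at 11% of its change in bond order at the transition state, and C3-C5 stands at 20% of its change in bond order. The triple bond of partner B appears as C2-C5 with a bond order of 2.58. About the course of the whole event, the path runs in one stage. Where the saddle point lies on that path: the blind forecast that the transition state would be early holds: the saddle point is early.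

Energies come last. The convention: energies are given in electronic energy at ωB97M-V/def2-TZVP//B3LYP-D3(BJ)/def2-SVP in the gas phase, unless something else is named, and a barrier is counted from the separated molecules. Splitting the saddle point into its two fragments, the calculation charges 3.1 kcal/mol of electronic energy to distort partner A into its transition-state shape at B3LYP-D3(BJ)/def2-SVP in the gas phase. The alkyne side takes 8.0 kcal/mol of electronic energy to distort partner B into its transition-state shape at B3LYP-D3(BJ)/def2-SVP in the gas phase. Set against these is an electronic interaction energy of -13.5 kcal/mol between the two distorted partners at the transition state at B3LYP-D3(BJ)/def2-SVP in the gas phase. On the geometry level itself the climb comes out as a -2.3 kcal/mol barrier in electronic energy above the separated molecules at B3LYP-D3(BJ)/def2-SVP in the gas phase. The overall change is a -89.1 kcal/mol reaction energy in electronic energy between the separate, relaxed molecules of the two sides at ωB97M-V/def2-TZVP//B3LYP-D3(BJ)/def2-SVP in the gas phase. The single-point refinement leaves a 0.7 kcal/mol barrier in electronic energy above the separated molecules at ωB97M-V/def2-TZVP//B3LYP-D3(BJ)/def2-SVP in the gas phase. Set beside that number, the blind forecast of 10.0 kcal/mol for the barrier in electronic energy above the separated molecules at ωB97M-V/def2-TZVP//B3LYP-D3(BJ)/def2-SVP in the gas phase lies 9.3 kcal/mol over the calculated value.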